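`C[S:4][O:8][C:1]1([C:5]#[C:9]C(F)F)CCCC1`

A methyl group sits on S4, O8 links S4 to C1, C1 is a ring carbon of a cyclopentane, and a difluoromethyl group sits on C9, an alkyne carbon whose partner C5 is bonded to C1. The reaction as drawn is `C[S:4][O:8][C:1]1([C:5]#[C:9]C(F)F)CCCC1>>C[S@:4](=[O:8])[C:9](C(F)F)=[C:5]=[C:1]1CCCC1`. The step drawn here, read from left to right, is a [2,3]-sigmatropic rearrangement of a propargylic sulfenate to an allenyl sulfoxide. In the reactant, C1 bears no hydrogen: its four bonds go to O8, to C5 and to two methylene carbons of the ring. The product is a sulfoxide and an allene in one molecule. Its sulfur S4 is bonded to the methyl group, to O8 and to C9, and one configuration at S4 is drawn. Along the allene, C9 bears the sulfur and the difluoromethyl group, C5 carries no substituent, and C1 is the ring carbon at the other end. C9-S4 is the new bond on the product side, joining sulfur to the alkyne carbon that bears the fluorinated group. C1-O8 is lost, and O8 is left bonded to S4 alone. O8-S4 rises to a double bond, and C5-C1 rises to a double bond. C9-C5, drawn triple in the reactant, is drawn double in the product. Both levels are run on one set of geometries, from B3LYP-D3(BJ)/def2-SVP; electronic energies in the gas phase are used throughout; each reaction energy is taken between the reactant and the product, each at its lowest located minimum. This step's reaction energy reads -3.0 kcal/mol at M06-2X/def2-TZVP and -4.8 kcal/mol at ωB97M-V/def2-TZVP: a shift of -1.8 kcal/mol. Over 138 counted steps of this class, shifts run from -3.4 kcal/mol to -1.9 kcal/mol in eight cases of ten, with a median of -2.6 kcal/mol; not among those counted, this step lies over that span. For a further step in this class, take 2.6 kcal/mol off its reaction energy at M06-2X/def2-TZVP to estimate the one at ωB97M-V/def2-TZVP; 0.8 kcal/mol is the margin, as far as that span reaches from the median; the margin tells how well the one level can stand in for the other in this class, not how accurate either is. For this step the rule yields -3.0 kcal/mol less 2.6 kcal/mol, that is -5.6 kcal/mol, where ωB97M-V/def2-TZVP gives -4.8 kcal/mol; the difference, 0.8 kcal/mol, is inside the margin; without the median shift the two values lie 1.8 kcal/mol apart; a step beyond the span's end nearer the median can still lie inside the margin, which is the span's longer side.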